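`COC(=O)[CH:7]=[N+:9]=[N-:5].c1coc([C:2]#[CH:3])n1`

Methyl ester on C7, oxazole ring on C2: that is what the drawing puts at the reacting carbons in `COC(=O)[CH:7]=[N+:9]=[N-:5].c1coc([C:2]#[CH:3])n1>>COC(=O)[C@H:7]1[N:9]=[N:5][C:2](c2ncco2)=[CH:3]1`. As drawn, from left to right, this step is a 1,3-dipolar cycloaddition of a diazo compound to an alkyne. Note to self on the left side: `COC(=O)[CH:7]=[N+:9]=[N-:5]` is methyl diazoacetate, with C7 as the diazo carbon, a formal plus on N9 and a formal minus on the terminal N5. Its partner `[CH:3]#[C:2]c1ncco1` is a terminal alkyne, with C3 as the end carbon bearing hydrogen and C2 as the inner carbon bearing the oxazole ring. The right side is the single molecule `COC(=O)[C@@H:7]1[CH:3]=[C:2](c2ncco2)[N:5]=[N:9]1`, built around a new five-membered ring of C7, N9, N5, C2 and C3. Two bonds form: C7-C3 joins the diazo carbon to the end carbon of the alkyne, and N5-C2 joins the terminal nitrogen to the inner alkyne carbon. C7-N9 drops to a single bond. C3-C2, a triple bond on the left, is drawn as a double bond on the right. The formal charges on N9 and N5 are gone on the product side. C7 is drawn as a stereocentre in the product. In the ring, C3 alone stands between the ester-bearing C7 and the oxazole-bearing C2, and N9 and N5 make up the other arc between those two carbons. The geometries, the harmonic frequencies and the energies all come from one level, B3LYP-D3(BJ)/def2-SVP in the gas phase; both reaction energies are differences between the separate, relaxed molecules of the two sides, product side less reactant side; in this class two molecules become one; 298.15 K, every species an ideal gas at 1 atm. The electronic reaction energy of this step, -47.4 kcal/mol, becomes -30.4 kcal/mol in free energy: the correction amounts to +17.0 kcal/mol. The entropy term alone comes to +13.8 kcal/mol: the product is one molecule where two moved and turned freely, and that motion is now vibration; the remaining +3.2 kcal/mol of the correction comes from zero-point energy and thermal enthalpy. Across all classes, over 22,021 computed steps in which two molecules become one (none larger than 28 non-hydrogen atoms), around a median of +18.1 kcal/mol, four in five of the corrections lie from +16.1 kcal/mol to +19.7 kcal/mol; without a class to go by, the estimate is the electronic reaction energy plus 18.1 kcal/mol, give or take 2.0 kcal/mol. That count is mostly of cycloadditions, though, and a whole class of any kind can lie outside its margin, often at about 15 kcal/mol. Counting this class alone, 479 steps give a median correction of +17.6 kcal/mol, four in five between +15.8 kcal/mol and +19.3 kcal/mol; this step lies inside that range. To estimate the reaction energy in free energy of a further step of this class, add 17.6 kcal/mol to its electronic reaction energy and allow 1.8 kcal/mol (how far that range reaches from its median); neither margin says how accurate a reaction energy is at this level: each measures the spread of the correction. On this step, by the count of molecules alone, -47.4 kcal/mol plus 18.1 kcal/mol gives -29.3 kcal/mol, 1.1 kcal/mol from the computed -30.4 kcal/mol: inside the count's margin of 2.0 kcal/mol. The class's rule yields -47.4 kcal/mol plus 17.6 kcal/mol, that is -29.8 kcal/mol, and leaves 0.6 kcal/mol to the computed -30.4 kcal/mol: inside the class's margin of 1.8 kcal/mol; here the class's rule comes nearer.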